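The question: in the step `Fc1cc(F)cc([C:9]2=[CH:2][CH2:4][CH2:3]2)c1>>Fc1cc(F)cc([C:9]([CH:2]=[CH2:4])=[CH2:3])c1`, what has to happen at C4-C3, C4-C2, C9-C3 and C2-C9, and how high is its barrier?

As drawn, from left to right, this step is an electrocyclic ring opening of a cyclobutene.

C4-C3 breaks. It is the one bond lost, and it lies across the ring from the double bond C2-C9. No bond forms between atoms that are unlinked in the reactant, and the other three changes are changes of order. C2-C9 drops to a single bond. C4-C2 rises to a double bond, and C9-C3 rises to a double bond. Reactant and product are isomers: no atom leaves or joins, and no hydrogen changes its carbon.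

The reactant, `Fc1cc(F)cc([C:9]2=[CH:2][CH2:4][CH2:3]2)c1`, has a four-membered carbon ring, with C9, C2, C4 and C3 in that order around it and one double bond in it. C9 bears no hydrogen. Its substituent is the aryl group, a phenyl ring with a fluorine at each of the two meta positions. C2, the other carbon of the double bond, carries one hydrogen. C4 and C3 are methylene carbons, joined to each other, with C4 bonded to C2 and C3 bonded to C9. None of the bonds of the aryl ring stands among those that change, and both fluorines stay where they are.

The product, `[CH2:4]=[CH:2][C:9](=[CH2:3])c1cc(F)cc(F)c1`, is an open-chain diene with the four former ring carbons in the sequence C3, C9, C2, C4. C3 and C4 are now terminal methylene carbons, C9 still bears the aryl group, and C2 still bears its hydrogen.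

Barriers from the reactant at its lowest located minimum, in electronic energy, in the gas phase, on geometries optimised at B3LYP-D3(BJ)/def2-SVP.

From B3LYP-D3(BJ)/def2-SVP to B3LYP-D3(BJ)/def2-TZVP this step's barrier goes from 35.5 kcal/mol to 33.3 kcal/mol: by -2.2 kcal/mol.

Among the 208 steps of its class computed alike the median move is -2.1 kcal/mol; between -2.4 kcal/mol and -1.6 kcal/mol lie eight of ten: this step lies inside that span.

A next step of this class computed alike: its barrier at B3LYP-D3(BJ)/def2-SVP plus the class's median, give or take 0.5 kcal/mol, is what to expect at B3LYP-D3(BJ)/def2-TZVP: it held in eight of ten or more of these steps.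

On this step itself 35.5 kcal/mol with the median added gives 33.4 kcal/mol, 0.1 kcal/mol from the 33.3 kcal/mol at B3LYP-D3(BJ)/def2-TZVP: within that allowance; without the median added the miss is 2.2 kcal/mol; this step is one of the 208 steps counted.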